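The step as drawn: `C[C:7](C)=[N+:2]=[N-:9].C[N:5]=[CH2:1]>>C[C:7]1(C)[N:2]=[N:9][N:5](C)[CH2:1]1`.

As drawn, from left to right, this step is a 1,3-dipolar cycloaddition of a diazo compound to an imine.

What sits at the reacting atoms? The diazo compound `C[C:7](C)=[N+:2]=[N-:9]` is a chain of C7, N2 and N9. C7 carries two methyl groups and no hydrogen, N2 bears the formal positive charge and N9 the formal negative charge. In the imine `[CH2:1]=[N:5]C`, N5 bears a methyl group and C1 is a methylene end with two hydrogens.

Which bonds are new on the product side? Two bonds form: C7-C1 joins the two carbons, and N9-N5 joins two nitrogens.

What becomes of the double bonds at the carbons? C7-N2 drops to a single bond, and C1-N5 drops to a single bond.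

What molecule results? The product `C[N:5]1[CH2:1][C:7](C)(C)[N:2]=[N:9]1` is a ring of five atoms, three nitrogens and two carbons, and it carries no formal charge. N5 has three single bonds, to its methyl group, C1 and N9.

The comparison is of electronic energies in the gas phase; a reaction energy is the difference between the separate, relaxed molecules of the two sides; only the level of the energy changes: the geometries are those of B3LYP-D3(BJ)/def2-SVP.

From M06-2X/def2-TZVP to ωB97M-V/def2-TZVP this step's reaction energy goes from -32.5 kcal/mol to -35.9 kcal/mol: the reaction energy shifts by -3.4 kcal/mol.

In this class, with 68 steps counted, the median shift is -3.7 kcal/mol, with eight of ten between -4.2 kcal/mol and -2.9 kcal/mol; among those counted, this step lies inside that span.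

As to a further step of the class, its reaction energy at M06-2X/def2-TZVP less 3.7 kcal/mol stands for the one at ωB97M-V/def2-TZVP; the margin is 0.8 kcal/mol, that span's farthest reach from its median; what the margin covers is the shift's spread among the counted steps, not the error of either level.

Worked on this step, -32.5 kcal/mol less 3.7 kcal/mol makes -36.2 kcal/mol, against -35.9 kcal/mol at ωB97M-V/def2-TZVP, 0.3 kcal/mol away, inside the margin.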